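`CCC[C:9](/[CH:7]=[C:5](/C)[O:8][C:1](C)=O)=[N:6]\C>>CCC/[C:9](=[CH:7]/[C:5](C)=[O:8])[N:6](C)[C:1](C)=O`

`C/[N:6]=[CH:9]/[CH:7]=[C:5](/C)[O:8][C:1](C)=O>>C[N:6](/[CH:9]=[CH:7]\[C:5](C)=[O:8])[C:1](C)=O`

The two reactions drawn here belong to one class: read from left to right, each is a 1,5-shift of an acyl group from oxygen to nitrogen.

One group separates the two starting materials: C9 carries a propyl group in the propyl member and a plain hydrogen in the hydrogen member. Each starting material is an open chain with an imine at one end and an enol acetate at the other. N6 is the imine nitrogen; it carries a methyl group and is double-bonded to C9. C9 is joined to C7, which bears one hydrogen and is double-bonded to C5. C5 carries a methyl group and O8, and O8 holds the acetyl group through its carbonyl carbon, C1. In both members one new bond forms and one breaks: N6-C1 forms and O8-C1 breaks, so the acetyl group passes from O8 to N6. Along the chain, N6-C9 drops to a single bond, C9-C7 rises to a double bond, C7-C5 drops to a single bond and C5-O8 rises to a double bond. C9 itself forms and breaks no bond as drawn; it sits next to N6, the atom that takes up the acetyl group. Each product is a ketone at C5, with O8 as its oxygen, and an amide at N6, whose nitrogen now holds the methyl group and the acetyl group and stays joined to C9.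

A gap is called only where it is larger than 1.0 kcal/mol; for either member a barrier is the height above the reactant at its lowest located minimum; one set of geometries, from B3LYP-D3(BJ)/def2-SVP, serves both levels; every barrier below is an electronic energy in the gas phase.

At B3LYP-D3(BJ)/def2-SVP the barrier is 5.9 kcal/mol for the propyl member and 8.2 kcal/mol for the hydrogen member: the propyl member has the lower barrier, by 2.3 kcal/mol.

For the propyl member the barrier at ωB97M-V/def2-TZVP is 7.3 kcal/mol, for the hydrogen member it is 10.7 kcal/mol, a gap of 3.4 kcal/mol with the propyl member as the lower.

Between B3LYP-D3(BJ)/def2-SVP and ωB97M-V/def2-TZVP the two barriers move by +1.4 kcal/mol (the propyl member) and +2.5 kcal/mol (the hydrogen member); taken as the hydrogen member's barrier less the propyl member's, the gap is +2.3 kcal/mol at B3LYP-D3(BJ)/def2-SVP and +3.4 kcal/mol at ωB97M-V/def2-TZVP, a move of 1.1 kcal/mol.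

For the 151 pairs counted in this class, which 137 reactions make up, by size, the median move is 2.8 kcal/mol for a barrier and 0.5 kcal/mol for a gap, and eight gaps of ten move by 1.2 kcal/mol or less; 92 of the pairs have a gap that is called at B3LYP-D3(BJ)/def2-SVP: at ωB97M-V/def2-TZVP the order is kept in 84 of these, turned round in none and too close to call in 8; this pair is among those counted.

Where a further pair of the class comes in, carry the gap over from B3LYP-D3(BJ)/def2-SVP to ωB97M-V/def2-TZVP unchanged and allow 1.2 kcal/mol, which covers eight cases of ten; against a gap's 0.5 kcal/mol, a barrier's own median move is 2.8 kcal/mol: twice as much or more; what is counted is what the change of level does to a pair's gap, not the error of either level.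

Worked on this pair: a move of 1.1 kcal/mol, within the allowance of 1.2 kcal/mol; the order of the two holds, with the propyl member the lower at B3LYP-D3(BJ)/def2-SVP as at ωB97M-V/def2-TZVP.

How often such an estimate holds was counted on some computed cases of the class; for further cases it may hold less often.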